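Read off the drawing, the reactant `[O:8]=[C:3]1[O:4][C@H:7]2[CH2:1][C@@H:9]12` is a four-membered lactone ring sharing one edge with a cyclopropane. The shared edge is the bond between C7 and C9. C7 carries the ring oxygen O4 and one hydrogen; C9 sits next to the carbonyl carbon C3, which bears the outer oxygen O8. The methylene C1 bridges C7 and C9 and closes the three-membered ring.

Three channels are told from this one molecule. In channel 3, `[O:8]=[C:3]1[O:4][C@H:7]2[CH2:1][C@@H:9]12>>[O+:8]#[C-:3].[O:4]=[CH:7][CH:9]=[CH2:1]`, three bonds break: C3-C9, C7-C1 and C3-O4. The product side is carbon monoxide beside an unsaturated aldehyde. In channel 2, `O=[C:3]1[O:4][C@H:7]2C[C@@H:9]12>>O=[C:3]=[CH:9]C[CH:7]=[O:4]`, two bonds break, C7-C9 and C3-O4, and a single open chain results with a ketene group and an aldehyde group joined through the methylene. In channel 1, `O=C1[C@@H]2[CH2:1][C@@H:7]2[O:4]1>>O=C1[C@H]([CH3:1])[C-:7]=[O+:4]1`, the hydrogen H7 changes carbon. C7-H7 breaks, C1-H7 forms and C7-C1 breaks. The four-membered ring stays, with a methyl group on it and formal charges drawn on C7 and O4.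

What would one say from the structures alone? The forecaster reasoned that channel 3 removes both rings at a stroke and gives very stable products, and it expected that transition state to be the lowest of the three. The forecaster thought that channel 2 also opens both rings, but it judged that a four-centre geometry would be awkward and that the ketene would be a poorer product. That channel was expected to come second. The forecaster argued that channel 1 would create a carbene-like carbon at C7 with only one ring opened, and it expected a tightly constrained hydrogen shift to give the highest barrier.

A word on the energies: barriers are counted from the reactant as the data set optimised it; unless something else is named they are given in electronic energy, in the gas phase, at ωB97X-D3/def2-TZVP. The energies at ωB97X-D3/def2-TZVP are those of the data set of Grambow, Pattanaik and Green; the set checked for each saddle point that the motion of the imaginary mode fits the bonds that change and reports no path followed down from any of them; bond orders, charges and any energy named at B3LYP-D3(BJ)/def2-SVP are ours, on the data set's geometries. On the ranking of the three barriers, the blind forecast that the barriers would rise in the order channel 3, channel 2 and channel 1 does not hold: in rising order of the barrier in electronic energy at ωB97X-D3/def2-TZVP in the gas phase (above the reactant as the data set optimised it): channel 2, 27.5 kcal/mol; channel 1, 58.8 kcal/mol; channel 3, 65.0 kcal/mol.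

Now each saddle point in turn, and here by bond order is meant the Wiberg bond order in the IAO basis, at B3LYP-D3(BJ)/def2-SVP on the data set's geometries. The optimised structure has C3-C9 at 1.60 Å and C7-C1 at 2.11 Å and C3-O4 at 1.92 Å at the transition state of channel 3. On how far these bonds have come: C7-C1 has made 62% of its change in bond order, and C3-O4 has made 59% of its change in bond order. For the bond that ties the carbonyl carbon to the carbon skeleton, C3-C9 has made 14% of its change in bond order. Side by side, C7-C1 is further along than C3-C9 at the transition state of channel 3, and at the transition state of channel 3, C7-C1 and C3-O4 are about equally far along.

Channel 2 has a ring of four reacting atoms at its saddle point, which shows C7-C9 at 1.87 Å and C3-O4 at 1.81 Å at the transition state of channel 2. In bond-order terms C7-C9 has made 55% of its change in bond order, and C3-O4 has made 62% of its change in bond order.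

Channel 1 has the migrating hydrogen between its two carbons: C1-H7 at the transition state of channel 1, 1.32 Å, and C7-H7, 1.30 Å, are about the same. The opening ring bond appears as C7-C1 at 1.85 Å at the transition state of channel 1. For the three bonds, C1-H7 has made 42% of its change in bond order, C7-H7 has made 46% of its change in bond order, and C7-C1 has made 46% of its change in bond order.

On the position of the saddle points, the transition state is central in all three channels.

The reaction energies come next: in rising order of the reaction energy in electronic energy at ωB97X-D3/def2-TZVP in the gas phase (between the two sides as the data set optimised them): channel 2, -8.4 kcal/mol; channel 3, -2.4 kcal/mol; channel 1, 34.5 kcal/mol. In electronic energy at this level, the forecaster's guess that the ketene would be a poorer product does not hold.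

What can be said of the outcome? Between two of the barriers, the barrier in electronic energy at ωB97X-D3/def2-TZVP in the gas phase (above the reactant as the data set optimised it) of channel 2 lies 31.3 kcal/mol below that of channel 1. No winner is named among these channels: the data set holds further channels from this reactant that are not told here.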